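Notes to self on this cycloaddition, starting from the drawing. The first reactant is `C/[N+:7]([CH2-:4])=[CH:6]\C#N`: N7 carries a formal positive charge and a methyl group, C4 is a bare methylene end with the formal negative charge, and C6 bears one hydrogen and the cyano group. The second reactant is `CO[C:2]#[C:3]C`: an alkyne in which C2 carries the methoxy group and C3 a methyl group. The product is `CO[C:2]1=[C:3](C)[CH2:4][N:7](C)[C@@H:6]1C#N`, a five-membered ring holding one nitrogen.

What must happen is read straight from the labels. C6-C2 forms, which puts the cyano-bearing carbon next to the methoxy-bearing carbon. C4-C3 forms, joining the methylene end to the methyl-bearing alkyne carbon. C2-C3 is drawn triple in the alkyne and double in the ring. N7 ends up as a neutral amine nitrogen with three single bonds, and C6 becomes a stereocentre.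

The saddle point and the minima on both sides of it were optimised at B3LYP-D3(BJ)/def2-SVP in the gas phase; every other level is a single point on those structures. Convention for what follows: unless something else is named, an energy here is an electronic energy at B3LYP-D3(BJ)/def2-SVP in the gas phase, and a barrier is counted from the complex of the two partners.

Questions I want answered. How high is the barrier at the level of the geometries? What does each of the other four levels give for it? Which way, and by how much, does each differ from the geometry's own level?

Barriers, all five in a row: keeping the structures of the saddle point and of the minima on both sides as B3LYP-D3(BJ)/def2-SVP gave them, the barrier in electronic energy above the complex of the two partners in the gas phase is 10.2 kcal/mol at B3LYP-D3(BJ)/def2-SVP, 10.9 kcal/mol at B3LYP-D3(BJ)/def2-TZVP, 9.5 kcal/mol at M06-2X/6-31G(d), 10.1 kcal/mol at ωB97M-V/def2-TZVP and 12.5 kcal/mol at ωB97X-D/def2-TZVP.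

Next the reaction energies, same order of levels. The starting value is a reaction energy in electronic energy between the minima at the two ends of the path at B3LYP-D3(BJ)/def2-SVP in the gas phase that comes to -70.2 kcal/mol. With the other basis set on the same functional comes a reaction energy in electronic energy between the minima at the two ends of the path at B3LYP-D3(BJ)/def2-TZVP//B3LYP-D3(BJ)/def2-SVP in the gas phase that comes to -65.7 kcal/mol. Then there is a reaction energy in electronic energy between the minima at the two ends of the path at M06-2X/6-31G(d)//B3LYP-D3(BJ)/def2-SVP in the gas phase that comes to -78.0 kcal/mol. After that, a reaction energy in electronic energy between the minima at the two ends of the path at ωB97M-V/def2-TZVP//B3LYP-D3(BJ)/def2-SVP in the gas phase that comes to -77.7 kcal/mol. The remaining entry is a reaction energy in electronic energy between the minima at the two ends of the path at ωB97X-D/def2-TZVP//B3LYP-D3(BJ)/def2-SVP in the gas phase that comes to -75.5 kcal/mol.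

Now the shifts of the barrier against the geometry's own level, one at a time. In electronic energy in the gas phase, the change from B3LYP-D3(BJ)/def2-SVP to B3LYP-D3(BJ)/def2-TZVP//B3LYP-D3(BJ)/def2-SVP moves the barrier, counted from the complex of the two partners, by 0.7 kcal/mol, which counts as about the same. In electronic energy in the gas phase, the change from B3LYP-D3(BJ)/def2-SVP to M06-2X/6-31G(d)//B3LYP-D3(BJ)/def2-SVP moves the barrier, counted from the complex of the two partners, by 0.6 kcal/mol, which counts as about the same. In electronic energy in the gas phase, the change from B3LYP-D3(BJ)/def2-SVP to ωB97M-V/def2-TZVP//B3LYP-D3(BJ)/def2-SVP moves the barrier, counted from the complex of the two partners, by 0.1 kcal/mol, which counts as about the same. In electronic energy in the gas phase, the change from B3LYP-D3(BJ)/def2-SVP to ωB97X-D/def2-TZVP//B3LYP-D3(BJ)/def2-SVP raises the barrier, counted from the complex of the two partners, by 2.3 kcal/mol.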